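The forecaster in this case saw the drawn structures and the list of bonds that change. It saw no energy, no length and no bond order from the calculation. The reaction before it was `[O-:7][C@@](OCC(F)(F)F)(C1=CC(CNC1)=C(c1ccccc1)c1ccccc1)[NH+:6]1CCCC1.c1cc[c:9](=[O:10])[nH:3]c1>>c1cc(ccc1)C(=C1CNCC(=C1)[C@](OCC(F)(F)F)([OH:7])[N:6]1CCCC1)c1ccccc1.[n:3]1cccc[c:9]1[OH:10]`. As drawn, the step is a proton relay by way of 2-pyridone which converts a zwitterionic tetrahedral adduct into the neutral form.

As drawn, the substrate carries a negative formal charge on O7 and a positive formal charge on N6, and both atoms are bonded to one carbon. H6 is bonded to N6, and in the pyridone H3 is bonded to N3, with O10 doubly bonded to C9. O7-H3 and H6-O10 form, and N6-H6 and N3-H3 break.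

The forecaster reasoned that separated charges on nearby atoms would be very unfavourable in the gas phase. Neutralising them should therefore release a great deal of energy. It expected the trifluoromethyl group to temper the basicity of O7 only slightly. The forecaster judged that O7 would remain a very strong base towards the fairly acidic N3-H3 bond. It also reasoned that N6 would be a strong acid because it sat on a carbon bearing two oxygens. The forecaster concluded that the barrier should be mostly the cost of compressing the two weak contacts that bridge the partners and of briefly disturbing the amide-like character of the ring.

For the geometry, the forecaster pictured the pull of O7 on H3 as the driving motion. O10 was thought to be a weak base until N3 had begun to lose its proton. The forecaster reasoned that the developing pyridonate character would make O10 basic only after that. N3-H3 should therefore be clearly stretched beyond its normal length. H6 should still lie mainly on N6, and the forming H6-O10 contact should stay at a short distance.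

Both energies and geometries were taken from a neural network potential named OrbMol v2. Barriers count from the path's first minimum, as gas-phase electronic energy; at the reactant end the molecules lie together as a single complex.

Overall, this step carries a -1.8 kcal/mol reaction energy between the two end minima, with the products still together as one complex. At this level, and between these minima, the step releases less energy than the forecaster expected. For the climb itself, the calculation arrives at a barrier of 4.5 kcal/mol. The blind forecast of 3.0 kcal/mol for the barrier turned out 1.5 kcal/mol too low. Only one starting arrangement and conformer of the partners was followed.

The geometry comes next. The reactant has N6-H6 measuring 1.04 Å at the path's start and N3-H3 at 1.05 Å at the reactant end. On the side of the pyridone nitrogen, the optimised saddle point shows N3-H3 at 1.34 Å in the transition structure. The forecast of 1.25 Å for N3-H3 came out 0.09 Å too short.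

The oxygen that receives this proton shows O7-H3 measuring 1.16 Å in the transition state, and the product has O7-H3 at 0.99 Å in the path's last minimum. Bond orders are Wiberg values, by GFN2-xTB. In these terms, the saddle point has N3-H3 with a bond order of 0.37 in the transition structure and O7-H3 with a bond order of 0.49. The second proton appears there with N6-H6 with a bond order of 0.68 and H6-O10 with a bond order of 0.21, and the ring of the pyridone contributes O10-C9 with a bond order of 1.38.

Now the lengths around the second proton. N6-H6 in the transition structure, 1.11 Å, is shorter than N3-H3, 1.34 Å. On the receiving oxygen, the computed structure has an H6-O10 separation of 1.46 Å at the saddle, and the product has H6-O10 of length 1.00 Å at the end of the path. The contact at the saddle point is the subject of the remaining verdict: the blind forecast of 1.45 Å for H6-O10 in the transition state proved 0.01 Å too short. The potential imitates ωB97M-V with def2-TZVPD. The energy of the saddle point was lowered by three tenths of a kcal/mol, a shift fitted to DFT on related steps. Zero-point energy is not part of the electronic energies, and a hydrogen moves in this step.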